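What is the barrier of this step, and how does its number vary with the kind of energy, the level of theory and the medium?

In the alkyne `CC[C:2]#[C:8]C(C)=O`, C8 bears the acetyl group and C2 the ethyl group. In the diene `C1[CH:4]=[CH:9][CH:1]=[CH:7]1`, C4 and C7 are the ends of the diene, and a methylene group joins them. The step as drawn is `C1[CH:4]=[CH:9][CH:1]=[CH:7]1.CC[C:2]#[C:8]C(C)=O>>CC[C:2]1=[C:8](C(C)=O)[C@@H:7]2C[C@H:4]1[CH:9]=[CH:1]2`. Two bonds form, C4-C2 and C7-C8. C4-C9 and C1-C7 drop to single bonds, C9-C1 rises to a double bond, and C2-C8 drops to a double bond. At the transition state the reacting atoms form a ring of six atoms.

As drawn, from left to right, this step is a Diels-Alder reaction with an alkyne as the dienophile.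

Turning an acyl group about its bond to the alkyne carbon can give more than one saddle point, and this record holds one, so its barrier is not shown to be the lowest; in a check of twelve reactions of ester and ketone alkynes (b3lyp-d3bj with def2-svp, three starts each, one group turned) two or three were found, the next about as high as the lowest on ten.

The forecaster reasoned that the acetyl group would lower the empty orbital of the alkyne and ease its pairing with the diene. The ethyl group on C2 was thought to work against this and raise the barrier somewhat. The forecaster argued that an alkyne would be a little less reactive than an alkene, because its linear geometry would have to bend. For the reaction energy, a different argument was expected to apply. The forecaster reasoned that trading one alkyne pi bond for a new single bond would make the step strongly exothermic. It expected the bicyclic skeleton and a partial loss of conjugation between alkyne and carbonyl to moderate this.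

For the numbers, energies are given in electronic energy at ωB97M-V/def2-TZVP//B3LYP-D3(BJ)/def2-SVP in the gas phase and a barrier is counted from the separated molecules, unless something else is named. The calculation gives a 16.8 kcal/mol barrier at ωB97M-V/def2-TZVP//B3LYP-D3(BJ)/def2-SVP in the gas phase, in electronic energy, above the separated molecules. The blind forecast of 16.0 kcal/mol for the barrier in electronic energy above the separated molecules at ωB97M-V/def2-TZVP//B3LYP-D3(BJ)/def2-SVP in the gas phase proved 0.8 kcal/mol too low, which counts as a hit.

Zero-point energy comes next, with an 18.2 kcal/mol barrier at ωB97M-V/def2-TZVP//B3LYP-D3(BJ)/def2-SVP in the gas phase, in electronic energy with zero-point energy, above the separated molecules. Enthalpy yields a 17.6 kcal/mol barrier at ωB97M-V/def2-TZVP//B3LYP-D3(BJ)/def2-SVP in the gas phase, in enthalpy, above the separated molecules. Free energy brings a 31.4 kcal/mol barrier at ωB97M-V/def2-TZVP//B3LYP-D3(BJ)/def2-SVP in the gas phase, in free energy (harmonic, 1 atm), above the separated molecules. The treatment of low modes after Grimme places the entropy of each vibration between that of a harmonic oscillator and that of a free rotor, closer to the rotor the softer the vibration, while zero-point energy and enthalpy stay harmonic. That treatment gives a 31.5 kcal/mol barrier at ωB97M-V/def2-TZVP//B3LYP-D3(BJ)/def2-SVP in the gas phase, in free energy (low modes after Grimme, 1 atm), above the separated molecules. Changing the standard state leads to a 29.5 kcal/mol barrier at ωB97M-V/def2-TZVP//B3LYP-D3(BJ)/def2-SVP in the gas phase, in free energy (harmonic, 1 M), above the separated molecules. The same change with low modes after Grimme leads to a 29.7 kcal/mol barrier at ωB97M-V/def2-TZVP//B3LYP-D3(BJ)/def2-SVP in the gas phase, in free energy (low modes after Grimme, 1 M), above the separated molecules.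

The geometries now stay as they are, and the method applied to them varies. With the saddle point and the minima on both sides kept as optimised at B3LYP-D3(BJ)/def2-SVP, the barrier in electronic energy above the separated molecules in the gas phase comes to 11.5 kcal/mol at B3LYP-D3(BJ)/def2-SVP, 15.3 kcal/mol at M06-2X/6-311+G(d,p), 14.0 kcal/mol at M06-2X/6-31G(d) and 16.8 kcal/mol at ωB97M-V/def2-TZVP. Taken one at a time, in electronic energy in the gas phase, the change from B3LYP-D3(BJ)/def2-SVP to M06-2X/6-31G(d)//B3LYP-D3(BJ)/def2-SVP raises the barrier, counted from the separated molecules, by 2.5 kcal/mol. In the same comparison, in electronic energy in the gas phase, the change from B3LYP-D3(BJ)/def2-SVP to M06-2X/6-311+G(d,p)//B3LYP-D3(BJ)/def2-SVP raises the barrier, counted from the separated molecules, by 3.8 kcal/mol.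

Continuum solvent comes last. For the first solvent, at B3LYP-D3(BJ)/def2-SVP, in electronic energy, a conductor-like polarizable continuum model of acetonitrile in place of the gas phase moves the barrier, counted from the separated molecules, by 0.7 kcal/mol: the two values count as about the same, and at B3LYP-D3(BJ)/def2-SVP, in electronic energy, the SMD (solvation model based on density) continuum model of acetonitrile in place of the gas phase raises the barrier, counted from the separated molecules, by 2.0 kcal/mol. For the second solvent, at B3LYP-D3(BJ)/def2-SVP, in electronic energy, a conductor-like polarizable continuum model of toluene in place of the gas phase moves the barrier, counted from the separated molecules, by 0.4 kcal/mol: the two values count as about the same, and at B3LYP-D3(BJ)/def2-SVP, in electronic energy, the SMD (solvation model based on density) continuum model of toluene in place of the gas phase raises the barrier, counted from the separated molecules, by 2.0 kcal/mol.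

Where does the step lead? The path ends with a -32.7 kcal/mol reaction energy at ωB97M-V/def2-TZVP//B3LYP-D3(BJ)/def2-SVP in the gas phase, in electronic energy, between the minima at the two ends of the path. It also shows a -31.7 kcal/mol reaction energy at B3LYP-D3(BJ)/def2-SVP in the gas phase, in electronic energy, between the minima at the two ends of the path. The calculation adds a -37.7 kcal/mol reaction energy at ωB97M-V/def2-TZVP//B3LYP-D3(BJ)/def2-SVP in the gas phase, in electronic energy, between the separate, relaxed molecules of the two sides. The blind forecast of -40.0 kcal/mol for the reaction energy in electronic energy between the separate, relaxed molecules of the two sides at ωB97M-V/def2-TZVP//B3LYP-D3(BJ)/def2-SVP in the gas phase proved 2.3 kcal/mol too low.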